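Student: When these two molecules join into a ring, which end of the triple bond goes to which atom, and what does each way come to in energy?

Tutor: Let us begin with what the two ways share. They start from the same pair of molecules, `O=[N+]([O-])c1cccc([C:6]#[N+:9][O-:2])c1` and `C[C:3]#[C:1]Br`. In the one, C6 stands on a benzene ring that also carries a nitro group. C6 is triple-bonded to N9, N9 bears a positive formal charge, and O2, bonded to N9, bears a negative one. That makes a chain of three atoms with C6 and O2 as its ends. In the other molecule, C1-C3 is a triple bond, with bromine on C1 and a methyl group on C3. Each way joins the two ends of the chain to the two ends of the triple bond in one reaction step. Two bonds form, and each product holds a five-membered ring of one oxygen, one nitrogen and three carbons, carrying the same three substituents.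

The fork lies in which end goes where. One way is drawn as `O=[N+]([O-])c1cccc([C:6]#[N+:9][O-:2])c1.C[C:3]#[C:1]Br>>C[c:3]1[o:2][n:9][c:6](-c2cccc([N+](=O)[O-])c2)[c:1]1Br`. Here C6-C1 and O2-C3 form, and we call this the bromo-bearing carbon at carbon path. Its product is `C[c:3]1[o:2][n:9][c:6](-c2cccc([N+](=O)[O-])c2)[c:1]1Br`, where C1, with its bromine, stands between C6 and C3, and the methyl-bearing C3 is bonded to O2. The other way is drawn as `O=[N+]([O-])c1cccc([C:6]#[N+:9][O-:2])c1.C[C:3]#[C:1]Br>>C[c:3]1[c:6](-c2cccc([N+](=O)[O-])c2)[n:9][o:2][c:1]1Br`. Here C6-C3 and O2-C1 form, and we call this the bromo-bearing carbon at oxygen path. Its product is `C[c:3]1[c:6](-c2cccc([N+](=O)[O-])c2)[n:9][o:2][c:1]1Br`, where C1, with its bromine, is bonded to O2, and the methyl-bearing C3 stands between C1 and C6.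

A word on measuring bond progress: the bond orders are of Wiberg's kind, in the IAO basis, at B3LYP-D3(BJ)/def2-SVP. Now we have three questions to carry along. How long are the new bonds at each transition state? How far have they come there? And how high is each barrier?

On either path the reacting atoms form a ring of five atoms at the transition state. Take the bromo-bearing carbon at carbon path and walk up to its saddle point. The optimised structure there has 2.28 Å for C6-C1 and 2.33 Å for O2-C3 at the transition state of the bromo-bearing carbon at carbon path. In bond order, C6-C1 has covered 20% of the way to its product bond order, and O2-C3 has covered 16% of the way to its product bond order.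

Now turn to the bromo-bearing carbon at oxygen path, with its own pair of new bonds. The optimised structure at its saddle point has 2.29 Å for C6-C3 and 2.31 Å for O2-C1 at the transition state of the bromo-bearing carbon at oxygen path. In bond order, C6-C3 has covered 20% of the way to its product bond order, and O2-C1 has covered 17% of the way to its product bond order.

With both structures in hand, we can ask how high each one stands. Here the level is ωB97M-V/def2-TZVP//B3LYP-D3(BJ)/def2-SVP in the gas phase, energies are told in electronic energy and a barrier is measured from the separated molecules, save where something else is named. Set side by side in the calculation, going from the bromo-bearing carbon at carbon path to the bromo-bearing carbon at oxygen path raises the barrier in electronic energy above the separated molecules at ωB97M-V/def2-TZVP//B3LYP-D3(BJ)/def2-SVP in the gas phase by 2.8 kcal/mol, from 15.1 kcal/mol to 17.9 kcal/mol. The bromo-bearing carbon at carbon path is favoured over the bromo-bearing carbon at oxygen path, of the paths computed.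

Next, look at what sets the two transition states apart. Where does each one stand along its path? The transition state is early in both paths. And how evenly do C6-C3 and O2-C1 develop? C6-C3 and O2-C1 are about equally far along at the transition state of the bromo-bearing carbon at oxygen path.

What about the far end of each path, the two products? The reaction energy in electronic energy between the separate, relaxed molecules of the two sides at ωB97M-V/def2-TZVP//B3LYP-D3(BJ)/def2-SVP in the gas phase on the bromo-bearing carbon at carbon path, -89.1 kcal/mol, is lower than that on the bromo-bearing carbon at oxygen path, -86.6 kcal/mol.

Finally, here is the pair of barriers at the geometry's own level: the barrier in electronic energy above the separated molecules at B3LYP-D3(BJ)/def2-SVP in the gas phase on the bromo-bearing carbon at oxygen path, 14.3 kcal/mol, is higher than that on the bromo-bearing carbon at carbon path, 11.3 kcal/mol.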